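Which groups sit at the reacting atoms? In `CCC[C:1]#[N+:6][S-:7]` a propyl chain sits on C1, which is triply bonded to N6; N6 carries a positive formal charge, and S7, bonded to N6, carries a negative one. In `CC(C)(C)[C:8]#[CH:5]` a tert-butyl group sits on C8, and C5, at the other end of the triple bond, carries one hydrogen.

What stands on the product side? There is one molecule, `CCC[c:1]1[n:6][s:7][c:8](C(C)(C)C)[cH:5]1`, an isothiazole with no formal charges: a five-membered ring that holds C1, N6, S7, C8 and C5.

The step drawn here, read from left to right, is a 1,3-dipolar cycloaddition of a nitrile sulfide to an alkyne.

Which bonds are new, and which are gone? Two bonds form, and each joins an end of the chain C1, N6, S7 to an end of the alkyne. C1-C5 forms between the carbon with the propyl chain and the carbon with the hydrogen. S7-C8 forms between the sulfur and the carbon with the tert-butyl group. No bond breaks: C1-N6 and C5-C8, triple bonds on the left, are ring bonds on the right.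

Reaction energies are differences between the separate, relaxed molecules of the two sides; all energies are electronic energies in the gas phase; one set of geometries, optimised at B3LYP-D3(BJ)/def2-SVP, serves both levels.

This step's reaction energy reads -80.7 kcal/mol at B3LYP-D3(BJ)/def2-SVP and -84.6 kcal/mol at ωB97M-V/def2-TZVP; that is a shift of -3.9 kcal/mol.

In this class, with 396 steps counted, the median shift is -6.5 kcal/mol, with eight of ten between -8.3 kcal/mol and -4.7 kcal/mol; among those counted, this step lies over that span.

For a further step in this class, take 6.5 kcal/mol off its reaction energy at B3LYP-D3(BJ)/def2-SVP to estimate the one at ωB97M-V/def2-TZVP, give or take 1.8 kcal/mol (how far that span reaches from its median); such a margin covers the move from one level to the other and says nothing of the error left at the second.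

Applied to this step, the rule turns -80.7 kcal/mol into -87.2 kcal/mol (less 6.5 kcal/mol); at ωB97M-V/def2-TZVP the calculation gives -84.6 kcal/mol; the two values lie 2.6 kcal/mol apart, outside the margin.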